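`N#CC[N:5]=[N+:6]=[N-:4].CC(C)C[CH:7]=[CH2:1]>>CC(C)C[C@@H:7]1[N:4]=[N:6][N:5](CC#N)[CH2:1]1`

`N#CC[N:5]=[N+:6]=[N-:4].CC(C)(C)[CH:7]=[CH2:1]>>CC(C)(C)[C@H:7]1[N:4]=[N:6][N:5](CC#N)[CH2:1]1`

One class holds both reactions shown: taken from left to right as drawn, either one is a 1,3-dipolar cycloaddition of an azide to an alkene.

The isobutyl member and the tert-butyl member start from the same azide: a cyanomethyl group on N5, then the nitrogen chain N5, N6, N4, with a formal plus charge on N6 and a formal minus charge on N4. Each left-hand side also holds a terminal alkene with the double bond C1-C7, where C1 is the bare methylene end and C7 carries one hydrogen and the alkyl group. Each right-hand side is a single molecule, a five-membered ring of C1, C7, N4, N6 and N5, with the formal charges gone. Read across the arrow, the ring has two new bonds, N5-C1 and N4-C7. The C1-C7 double bond drops to a single bond, and N5-N6 drops to a single bond. The one thing changed is the group on C7. In the isobutyl member a methylene joins C7 to a carbon with two methyl groups; in the tert-butyl member C7 is joined straight to a carbon with three methyl groups. C7 is an atom whose bonds change, and that group sits directly on it on both sides.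

Lower means more negative or less positive, and a lower member is named only where the two differ by more than 1.0 kcal/mol; a reaction energy is, for both members, the difference between the separate, relaxed molecules of the two sides, left-hand side subtracted from right-hand side; the structures of reactants and products were optimised once, in the gas phase, and both media use them; the reaction energies compared are electronic ones, from the single level B3LYP-D3(BJ)/def2-SVP.

In the gas phase the reaction energy of the isobutyl member is -32.2 kcal/mol and that of the tert-butyl member -34.1 kcal/mol; the difference comes to 1.9 kcal/mol, and the lower value belongs to the tert-butyl member.

The reaction energies in a conductor-like polarizable continuum model of toluene are -32.9 kcal/mol (the isobutyl member) and -34.5 kcal/mol (the tert-butyl member): the tert-butyl member is lower in reaction energy by 1.6 kcal/mol.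

Run the tert-butyl member's reaction forwards and the isobutyl member's backwards, on paper: the energy of that exchange is the tert-butyl member's reaction energy less the isobutyl member's.

The step from the gas phase to the conductor-like model of toluene changes the reaction energy of the isobutyl member by -0.7 kcal/mol and that of the tert-butyl member by -0.4 kcal/mol; with its sign, the difference is -1.9 kcal/mol before and -1.6 kcal/mol after the change, 0.3 kcal/mol apart.

From 758 reactions of this class 837 pairs were formed and counted: signs aside, the median is 0.5 kcal/mol for a reaction energy's shift and 0.3 kcal/mol for a difference's change, and 0.7 kcal/mol bounds the change in eight pairs out of ten; 574 pairs can be ranked in the gas phase, and in the conductor-like model of toluene the ranking is unchanged in 541, reversed in none and lost, as too close, in 33; this pair was itself counted for the class.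

If a further pair from the class is to be judged, take the difference in the conductor-like model of toluene to be its value in the gas phase: within 0.7 kcal/mol of that value eight times out of ten; the lower member stays the lower in 541 of 574 pairs that can be ranked; one reaction energy alone shifts by 0.5 kcal/mol in the median, more than the 0.3 kcal/mol of a difference but short of double; what is measured is the change of medium, not the error of the continuum model.

Held against that rule, this pair's difference changes by 0.3 kcal/mol, within the rule's 0.7 kcal/mol; in the gas phase as in the conductor-like model of toluene, the lower reaction energy belongs to the tert-butyl member.

How often such an estimate holds was counted on some computed cases of the class; for further cases it may hold less often.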